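Start at the methyl ester of `c1cccc(n1)S[CH2:3][C:1](=[O:7])[NH:5][c:2]1[c:6](C(=O)OC)oc2c1c(ccc2)Cl`, molecule A. The ester hangs from C6 of a benzofuran whose benzene ring carries a chlorine. The next ring carbon, C2, holds N5, and N5 holds H5 and the amide carbon C1. C1 bears O7 and the methylene C3, which runs through a sulfur to a pyridine ring. Now take `C([C@@H]1[C@@H:12]([C:13]([NH:11][c:8]2sc3ccccc3n2)=[O:14])OC(O1)(C)C)(N1CCN(CC1)c1ccccn1)=[O:10]`, molecule B, from its pyridine end. That ring sits on a piperazine, whose far nitrogen leads to an amide carbonyl with O10, then into a dioxolane ring with a pair of methyl groups on its acetal carbon. Ring carbon C12 holds C13, which bears O14 and is bonded to N11, and N11 holds H11 and C8 of a benzothiazole. In each the step is a rotation around the bond from carbon to nitrogen in an N-aryl amide. Each axis joins a carbonyl carbon to a nitrogen holding a hydrogen and an aromatic ring carbon. The coordinates and energies were taken from the neural network potential OrbMol v2. The neighbours differ: C1 carries a methylene bearing sulfur and N5 sits on the furan ring, whereas C13 sits on the dioxolane ring and N11 on C8, the thiazole carbon between sulfur and nitrogen. At the start C2 of molecule A stands on the side of O7, and at the end H5 does. At the transition state the torsion angle O7-C1-N5-C2 of molecule A comes to -101°; it is about 0° at the start and about 175° at the end. The torsion O7-C1-N5-H5 of molecule A reads 109° in the transition state, against about 145° at the start and about 25° at the end. At the saddle point C2 and H5 of molecule A straddle the carbonyl plane and lean away from O7. C1-N5 of molecule A moves from 1.39 Å through 1.43 Å at the saddle to 1.39 Å. At the transition state C1-O7 of molecule A comes to 1.19 Å; it is 1.21 Å at the start and 1.21 Å at the end. C1-C3 of molecule A keeps the value 1.52 Å from start to end. At the start the sum of the three bond angles at N5 of molecule A is 350°, at the transition state about 355°, at the end 353°. The group joined through C2-N5 of molecule A turns as well. At the transition state the departure from flat about C2-N5 of molecule A comes to about 15°; it is about 55° at the start and about 70° at the end. Gas-phase electronic energy is meant, counted from the starting minimum. The climb takes a 15.3 kcal/mol barrier for molecule A. A single starting conformer stands behind each barrier. The end of molecule A lies 2.6 kcal/mol above the start. That leaves a return barrier of molecule A of 12.7 kcal/mol. OrbMol v2 approximates ωB97M-V in def2-TZVPD. C8 and H11 of molecule B trade places: C8 is on the side of O14 at the start, H11 at the end. C13-N11 of molecule B moves from 1.37 Å through 1.45 Å at the saddle to 1.37 Å. At the saddle point the distance H11···O10 of molecule B comes to 3.7 Å; it is 2.0 Å at the start and 5.9 Å at the end. A turn about C12-C13 of molecule B comes with the motion. N11-C8 of molecule B turns as well on the way. The climb here comes to a barrier of 20.6 kcal/mol for molecule B. One transition state was found in each molecule, and others may exist. The step of molecule B ends 7.3 kcal/mol above its start. From molecule A to molecule B the barrier goes up by 5.3 kcal/mol. Keep the neighbours in view when reading that figure: the methylene and furan carbon in molecule A, the dioxolane and thiazole carbons in molecule B. These are different molecules, so a gap in barrier need not come from the axis alone.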